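`CC(=O)[C:8]#[N+:6][O-:9].CO[C:1](C)=[CH2:5]`

An acetyl group sits directly on C8, the carbon of the nitrile oxide, while a methoxy group and a methyl group both sit on C1, the inner carbon of the alkene: `CC(=O)[C:8]#[N+:6][O-:9].CO[C:1](C)=[CH2:5]>>CO[C@:1]1(C)[O:9][N:6]=[C:8](C(C)=O)[CH2:5]1`. As drawn, from left to right, this step is a 1,3-dipolar cycloaddition of a nitrile oxide to an alkene.

The nitrile oxide, `CC(=O)[C:8]#[N+:6][O-:9]`, is a short chain: a methyl group, the carbonyl of the acetyl group, then C8, N6 and O9 in a row. C8 is drawn with a triple bond to N6 and carries no hydrogen. N6 carries a formal plus charge, and O9, at the end of the chain, carries a formal minus charge. The alkene, `[CH2:5]=[C:1](C)OC`, has four carbons and one oxygen. Its double bond joins C1 to C5. C5 is a bare methylene end with two hydrogens. C1 carries no hydrogen: besides C5, its neighbours are the methyl group and the oxygen of the methoxy group.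

The two ends of the chain, C8 and O9, pair with the two ends of the double bond. C8 pairs with the methylene end C5, and O9 pairs with C1, the carbon that holds the methoxy group. Two bonds form: C8-C5 and O9-C1. C5-C1 drops to a single bond. C8-N6, drawn triple on the left of the arrow, is drawn double on the right. The formal charges on N6 and O9 are gone from the drawing. The acetyl carbonyl and the methoxy group take no part in the bond changes as drawn. At the saddle point the reacting atoms C8, C5, C1, O9 and N6 form a ring of five atoms.

The product holds a new five-membered ring, closed by the two new bonds. C1 now bears the methoxy group, the methyl group, O9 and C5, and it is drawn as a stereocentre of one given hand. C8 still bears the acetyl group and now bears C5 as well.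

In this class two molecules meet at the saddle point; level, geometries and harmonic frequencies: B3LYP-D3(BJ)/def2-SVP; ideal gases, 298.15 K, 1 atm each; barriers count from the separated molecules. The Gibbs free energy of activation is the electronic barrier plus the changes in zero-point energy and thermal enthalpy, plus the entropy term, which is minus the temperature times the change in entropy. A correction of +12.8 kcal/mol leads from 4.5 kcal/mol in electronic energy to 17.3 kcal/mol in free energy. Two molecules become one unit at the saddle point, so free motion turns into vibration: the entropy term alone comes to +12.6 kcal/mol. 1,460 reactions of the class are counted: their median correction is +13.2 kcal/mol, and four of five run from +11.6 kcal/mol to +14.5 kcal/mol; here it lies inside that range. A margin of 1.6 kcal/mol around the electronic barrier plus 13.2 kcal/mol took in at least four in five of these reactions: keep it for a further reaction. Here: 17.7 kcal/mol by the sum, 17.3 kcal/mol by the calculation: 0.4 kcal/mol apart, inside the margin.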